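Let us put on the board what the forecaster could see: the two drawn structures, the bonds that change, the method and the medium. No energy, no length and no bond order of the calculation was in view.

The reaction is `C[CH:1]=[CH2:5].C[CH2:9][C:4]1(N)C[NH:3]1>>C[CH:1]([CH3:5])[NH:3]C/[C:4](N)=[CH:9]/C`. To fix the names, partner A is `C[CH2:9][C:4]1(N)C[NH:3]1`, which bears N3, C4, H9 and C9, and partner B is `[CH2:5]=[CH:1]C`, which bears C1 and C5. Reading the drawing, six atoms make up the reacting ring, namely C5, C1, N3, C4, C9 and H9. C5-H9 forms and C1-N3 forms. C9-H9 breaks, and N3-C4 breaks, which opens the three-membered ring. C4-C9 rises to a double bond and C1-C5 drops to a single bond. An amino group sits on C4, and C9 belongs to an ethyl group.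

Now the reasoning from the structures alone. The forecaster reasoned that taking a hydrogen from a plain ethyl carbon while nitrogen bonds to a plain alkene should cost a great deal. Against that, the forecaster argued that opening the three-membered ring would give energy back, and that the amino group on C4 should steady the positive charge expected to build there as nitrogen leaves. The forecaster concluded that the barrier would lie below that of an all-hydrocarbon version of this hydrogen transfer. For the geometry, the forecaster expected the ring bond N3-C4 to loosen soon and to be much stretched at the saddle point. The hydrogen was expected to stay closer to C9 than to C5. The forecaster judged that the bond changes would be about midway overall, so that the transition state should be central.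

Now we turn to what the calculation gives, geometry ahead of energy. The saddle point shows C5-H9 at 1.66 Å and C1-N3 at 2.05 Å and C9-H9 at 1.22 Å and N3-C4 at 2.31 Å at the transition state. For reference, the ring bond starts with N3-C4 measuring 1.48 Å at the reactant end of the path, and the new bond to hydrogen ends with C5-H9 measuring 1.10 Å at the product end of the path. A word on terms: by bond order is meant the Wiberg bond order in the IAO basis, by charge the IAO charge, at B3LYP-D3(BJ)/def2-SVP. On the ring bond against the hydrogen's arrival, N3-C4 is further along than C5-H9 at the transition state. In figures, N3-C4 stands at 77% of its change in bond order at the transition state, while C5-H9 stands at 27% of its change in bond order. Over the whole set, the four forming and breaking bonds have made 46% of their change in bond order on average. As for the course of the path, along the path the bonds change in one stage.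

Next we need the energies, and the convention is this: barriers are counted from the complex of the two partners; unless something else is named they are given in electronic energy, in the gas phase, at ωB97M-V/def2-TZVP//B3LYP-D3(BJ)/def2-SVP. The calculation gives a 62.7 kcal/mol barrier in electronic energy above the complex of the two partners at ωB97M-V/def2-TZVP//B3LYP-D3(BJ)/def2-SVP in the gas phase. For the whole step it gives a reaction energy of -24.7 kcal/mol in electronic energy between the minima at the two ends of the path at ωB97M-V/def2-TZVP//B3LYP-D3(BJ)/def2-SVP in the gas phase. Where is the cost of reaching the saddle point paid? In the breakdown, the 48.1 kcal/mol of electronic energy to distort partner A, the 14.8 kcal/mol of electronic energy to distort partner B and the electronic interaction energy of -16.9 kcal/mol between them add up to the barrier of 46.0 kcal/mol in electronic energy above the separated molecules at B3LYP-D3(BJ)/def2-SVP in the gas phase.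

That leaves the verdicts, item by item. On the barrier, the blind forecast of 35.0 kcal/mol for the barrier in electronic energy above the complex of the two partners at ωB97M-V/def2-TZVP//B3LYP-D3(BJ)/def2-SVP in the gas phase came out 27.7 kcal/mol too low. On the new bond to hydrogen, the blind forecast of 1.50 Å for C5-H9 at the transition state came out 0.16 Å too short. On the ring bond, the forecast of 2.05 Å for N3-C4 came out 0.26 Å too short. On the position of the saddle point along the path, the blind forecast that the transition state would be central holds: this is a central transition state.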